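Start with what the forecaster had on the desk: the structures, the bonds that change, the level, the medium and the question. It had no number of the calculation, no energy and no distance. Put yourself in that seat and read the reaction as drawn: `CC[C:5]#[N+:2][CH2-:7].C[C:8](C)=[CH:9][N+](=O)[O-]>>CC[C:5]1=[N:2][CH2:7][C:8](C)(C)[C@H:9]1[N+](=O)[O-]`. As drawn, from left to right, this step is a 1,3-dipolar cycloaddition of a nitrile ylide to an alkene. Partner A is `[CH2-:7][N+:2]#[C:5]CC`, which bears N2, C5 and C7, and partner B is `C[C:8](C)=[CH:9][N+](=O)[O-]`, which bears C8 and C9.

What can you read off? In partner A the nitrogen N2 stands between C5, which carries the ethyl group, and the methylene end C7. In partner B the double bond joins C8, which carries two methyl groups, to C9, which carries the nitro group. Two bonds form, C5-C9 and C7-C8. C9-C8 drops to a single bond, and C5-N2 drops from a triple to a double bond. The product is a five-membered ring that holds a carbon-nitrogen double bond.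

What would you do with that? The forecaster reasoned that C7 should carry the charge density of the ylide. It thought that C8 should be the natural site of attack and that the nitro group should stabilize the negative charge developing on C9. The forecaster expected C7-C8 to be the more advanced of the two forming bonds at the transition state. The two methyl groups on C8 should hamper the approach of C7 and keep that bond somewhat longer than otherwise. C5-C9 should develop partly as well and stay noticeably longer than C7-C8.

How high should the climb be? The forecaster judged that both partners were reactive enough to keep the barrier down. The methyl groups and the bending of the linear ylide should add to it. And the look of the transition state? The forecaster concluded that both forming bonds would still be long and that the ylide would be only partly bent. That should put the saddle point early on the path.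

Now open the calculation. One convention comes with it: unless something else is named, an energy here is a free energy (harmonic, 1 atm) at ωB97M-V/def2-TZVP on geometries from B3LYP-D3(BJ)/def2-SVP in the gas phase and a barrier is counted from the complex of the two partners. Which pairing of frontier orbitals do you look at? The gap from the HOMO of partner A to the LUMO of partner B at B3LYP-D3(BJ)/def2-SVP, 3.1 eV, is smaller than the gap from the HOMO of partner B to the LUMO of partner A at B3LYP-D3(BJ)/def2-SVP, 7.6 eV. What shape has the path? The path runs in one stage. The step as a whole comes with a reaction energy of -62.7 kcal/mol in free energy (harmonic, 1 atm) between the minima at the two ends of the path at ωB97M-V/def2-TZVP//B3LYP-D3(BJ)/def2-SVP in the gas phase. And how high is the barrier? With the saddle point and the minima on both sides kept as optimised at B3LYP-D3(BJ)/def2-SVP, the barrier in free energy (harmonic, 1 atm) above the complex of the two partners in the gas phase comes to 9.0 kcal/mol at B3LYP-D3(BJ)/def2-SVP, 8.3 kcal/mol at M06-2X/6-31G(d), 10.5 kcal/mol at ωB97X-D/6-311+G(d,p), 11.0 kcal/mol at ωB97X-D/def2-SVP and 10.2 kcal/mol at ωB97M-V/def2-TZVP. The blind forecast of 9.0 kcal/mol for the barrier in free energy (harmonic, 1 atm) above the complex of the two partners at ωB97M-V/def2-TZVP//B3LYP-D3(BJ)/def2-SVP in the gas phase came out 1.2 kcal/mol too low, which counts as a hit.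

Turn now to the saddle point and take the two forming bonds one by one. The optimised structure has C5-C9 at 2.54 Å at the transition state. The forecast of 2.65 Å for C5-C9 came out 0.11 Å too long, which counts as a hit. Next comes C7-C8 at 2.44 Å. The forecast of 2.25 Å for C7-C8 came out 0.19 Å too short. For scale, compare C5-C9 at 1.52 Å at the product end of the path and C7-C8 at 1.56 Å.

Lengths are one measure and bond orders another: the bond orders are of Wiberg's kind, in the IAO basis and the charges are IAO charges, at B3LYP-D3(BJ)/def2-SVP. The calculation shows a bond order of 0.13 for C5-C9 at the transition state and a bond order of 0.26 for C7-C8. Beside them stand a bond order of 1.54 for C9-C8 and a bond order of 1.36 for C7-N2. How much of their change have the two forming bonds made? C5-C9 stands at 13% of its change in bond order, and C7-C8 stands at 27% of its change in bond order. The two forming bonds have made 20% of their change in bond order on average, and the blind forecast that the transition state would be early holds: the saddle point is early.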